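`FC(F)[C@@H:8]1[CH:4]=[CH:3][CH2:2]1>>FC(F)/[CH:8]=[CH:4]/[CH:3]=[CH2:2]`

`c1ccc(C[C@H:8]2[CH:4]=[CH:3][CH2:2]2)cc1>>c1ccc(C/[CH:8]=[CH:4]/[CH:3]=[CH2:2])cc1`

The two reactions shown share their class: either one, taken from left to right as drawn, is an electrocyclic ring opening of a cyclobutene.

Both reactions have the same core: the labelled carbons C2, C3, C4 and C8, bonded alike in each and changing alike. The left-hand side of each reaction is a cyclobutene, a four-membered carbon ring with one double bond and one substituent. In that ring C8 is bonded to C2 and to C4, C4 and C3 share the double bond, and C2 is a methylene carbon. The right-hand side of each is an open-chain diene with the substituent at one end of the chain and a methylene end at the other. C8-C2 breaks, and the ring is gone. C8-C4 rises to a double bond, C3-C2 rises to a double bond, and C4-C3 drops to a single bond. The one group changed is the substituent on C8: a difluoromethyl group in the difluoromethyl member, a benzyl group in the benzyl member. On both sides of each reaction the group sits directly on C8, itself an atom whose bonds change. In the difluoromethyl member the two fluorine atoms stand on the carbon attached to C8; in the benzyl member a methylene carbon stands between C8 and the phenyl ring.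

Neither the level nor the medium changes: each number is a reaction energy at B3LYP-D3(BJ)/def2-SVP in the gas phase; lower means more negative or less positive, and a lower member is named only where the two differ by more than 1.0 kcal/mol; both reaction energies are defined alike: the difference between the reactant and the product, each at its lowest located minimum, with the left-hand side subtracted; the same structures, optimised at B3LYP-D3(BJ)/def2-SVP, are used for both kinds of energy, and the harmonic frequencies come from that level; zero-point correction means adding, for each molecule, the energy that its harmonic vibrations keep at absolute zero.

In electronic energy, -10.6 kcal/mol is computed as the reaction energy of the difluoromethyl member, -12.9 kcal/mol as that of the benzyl member; the two differ by 2.3 kcal/mol, with the benzyl member the lower.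

For the reaction energy in the zero-point-corrected energy the calculation returns -11.4 kcal/mol for the difluoromethyl member and -13.8 kcal/mol for the benzyl member; the benzyl member's reaction energy is the lower of the two, by 2.4 kcal/mol.

Run the benzyl member's reaction forwards and the difluoromethyl member's backwards, on paper: the energy of that exchange is the benzyl member's reaction energy less the difluoromethyl member's.

The shifts from electronic energy to the zero-point-corrected energy are -0.8 kcal/mol (the difluoromethyl member) and -0.9 kcal/mol (the benzyl member); the difference reads -2.3 kcal/mol in electronic energy and -2.4 kcal/mol in the zero-point-corrected energy and so changes by 0.1 kcal/mol.

For 177 pairs from 120 reactions of the class, a pair's difference changes by a median of 0.2 kcal/mol, against 0.8 kcal/mol for a reaction energy alone, both as sizes; in eight pairs out of ten the change is 0.3 kcal/mol or less; of 114 pairs with a lower member in electronic energy, that member is still the lower in the zero-point-corrected energy in 111, the other one in none, and the call is too close in 3; this pair was itself counted.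

If a further pair from the class is to be judged, the difference in electronic energy serves as the estimate in the zero-point-corrected energy, to within 0.3 kcal/mol eight times out of ten; the lower member stays the lower in 111 of 114 pairs that can be ranked; the 0.2 kcal/mol of a difference compares with 0.8 kcal/mol for a reaction energy on its own: at least double; agreement between the two settings is counted; the accuracy of the harmonic treatment is a separate matter.

Held against that rule, this pair's difference changes by 0.1 kcal/mol, within the rule's 0.3 kcal/mol; and the benzyl member keeps the lower reaction energy from electronic energy to the zero-point-corrected energy.

How often such an estimate holds was counted on some computed cases of the class; for further cases it may hold less often.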